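Given `COC(=O)CC[S:6]C.C[CH:2](C)[Br:4]>>COC(=O)CC[S@+:6](C)[CH:2](C)C.[Br-:4]`, the forecaster pictured the sulfur attacking the carbon that holds the bromine from the side opposite that bromine. The step drawn here, read from left to right, is a bimolecular alkylation of a sulfide by an alkyl halide to a sulfonium salt. Partner A is `COC(=O)CC[S:6]C`, which bears S6, and partner B is `C[CH:2](C)[Br:4]`, which bears C2 and Br4. In the drawing, S6 carries a methyl group and a two-carbon chain that ends in the methyl ester, while C2 carries two methyl groups, one hydrogen and the bromine. The bonds to watch are S6-C2, which forms, and C2-Br4, which breaks.

The forecaster judged that the ester group was too remote to do more than pull slightly on the sulfur. It reasoned that the two methyl groups on C2 would stand in the way of the incoming sulfur. It expected them to push the transition state toward a slacker arrangement, with the bromine further gone and the sulfur not yet tightly bound. The forecaster reasoned that two neutral molecules becoming a pair of ions should end somewhat uphill, so the transition state should sit past the midpoint. It concluded that the transition state would be late. The forecaster guessed one length for each bond at the transition state, and it expected S6-C2 to be slightly shorter than C2-Br4. The forecaster judged the sulfur a weak attacker on a carbon with those two methyl groups, and it expected a slow reaction with a barrier to match.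

Now to the calculation, starting with the bond that breaks. At the bromine end, the path opens with C2-Br4 measuring 2.03 Å at the reactant end of the path and reaches C2-Br4 measuring 2.70 Å at the transition state. The forecast of 2.60 Å for C2-Br4 is 0.10 Å shorter than the calculated value and counts as a hit. On the sulfur side, the path ends with S6-C2 measuring 1.86 Å at the product end of the path, and the optimised structure of the transition state has S6-C2 measuring 2.68 Å at the transition state. The forecast of 2.45 Å for S6-C2 is 0.23 Å shorter than the calculated value.

Lengths are only one way to judge the saddle point, and a chemist also wants to see how much of each bond is left or made. Here bond orders are Wiberg bond orders in the IAO basis and charges are IAO charges, at B3LYP-D3(BJ)/ma-def2-SVP (with p functions on hydrogen). The calculation has a bond order of 0.28 for S6-C2 at the transition state and a bond order of 0.35 for C2-Br4. S6-C2 stands at 30% of its change in bond order, and C2-Br4 stands at 62% of its change in bond order. On average the two forming and breaking bonds stand at 46% of their change in bond order, with a synchronicity of 0.66 at the transition state. The blind forecast that the transition state would be late does not hold: the transition state is central.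

Next come the electrons moving between the two molecules. Partner A has given up 0.23 e of charge at the transition state, and partner B has taken up 0.23 e of charge at the transition state. The bromine itself carries -0.19 e on Br4 at the reactant end of the path and then -0.72 e on Br4 at the transition state. On the frontier orbitals, the gap from the HOMO of partner A to the LUMO of partner B at B3LYP-D3(BJ)/ma-def2-SVP (with p functions on hydrogen), 5.7 eV, is smaller than the gap from the HOMO of partner B to the LUMO of partner A at B3LYP-D3(BJ)/ma-def2-SVP (with p functions on hydrogen), 7.3 eV.

That leaves the energy of the step. What follows is electronic energy at ωB97M-V/def2-TZVP on geometries from B3LYP-D3(BJ)/ma-def2-SVP (with p functions on hydrogen) in a conductor-like polarizable continuum model of acetonitrile wherever nothing else is named, with each barrier counted from the separated molecules; the geometries were optimised in that medium too. Between the two ends of the step stands a -6.1 kcal/mol reaction energy in electronic energy between the separate, relaxed molecules of the two sides at ωB97M-V/def2-TZVP//B3LYP-D3(BJ)/ma-def2-SVP (with p functions on hydrogen) in a conductor-like polarizable continuum model of acetonitrile. The forecaster's guess that the step would end somewhat uphill does not hold at this level. Splitting the climb into what each partner pays and what the pair gets back, the 0.8 kcal/mol of electronic energy to distort partner A, the 20.9 kcal/mol of electronic energy to distort partner B and the electronic interaction energy of -9.2 kcal/mol between them add up to the barrier of 12.5 kcal/mol in electronic energy above the separated molecules at B3LYP-D3(BJ)/ma-def2-SVP (with p functions on hydrogen) in a conductor-like polarizable continuum model of acetonitrile. The medium has its own share in the climb: going from the gas phase to a conductor-like polarizable continuum model of acetonitrile at B3LYP-D3(BJ)/ma-def2-SVP (with p functions on hydrogen), both on the geometries optimised in a conductor-like polarizable continuum model of acetonitrile, in electronic energy, lowers the barrier, counted from the separated molecules, by 8.8 kcal/mol. Finally, the height of the barrier itself: on the geometries optimised at B3LYP-D3(BJ)/ma-def2-SVP (with p functions on hydrogen), the saddle point's and those of the minima on both sides, the barrier in electronic energy above the separated molecules in a conductor-like polarizable continuum model of acetonitrile comes to 12.5 kcal/mol at B3LYP-D3(BJ)/ma-def2-SVP (with p functions on hydrogen), 13.6 kcal/mol at B3LYP-D3(BJ)/def2-TZVP, 20.4 kcal/mol at M06-2X/def2-TZVP, 17.8 kcal/mol at PBE0-D3(BJ)/def2-TZVP and 19.8 kcal/mol at ωB97M-V/def2-TZVP. The blind forecast of 25.0 kcal/mol for the barrier in electronic energy above the separated molecules at ωB97M-V/def2-TZVP//B3LYP-D3(BJ)/ma-def2-SVP (with p functions on hydrogen) in a conductor-like polarizable continuum model of acetonitrile lies 5.2 kcal/mol over the calculated value.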